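In `[N-:1]=[N+:7]=[O:3].CC(C)(C)OC(=O)[C:6](C)=[CH2:8]>>CC(C)(C)OC(=O)[C@@:6]1(C)[N:1]=[N:7][O:3][CH2:8]1`, two new bonds have to be made, O3-C8 and N1-C6. C8-C6 drops to a single bond, and O3-N7 drops to a single bond. The methylene end C8 of the alkene goes to the oxygen O3. C6, which carries the methyl group and the ester group, goes to the terminal nitrogen N1. The product holds a five-membered ring of C6, N1, N7, O3 and C8. As drawn, from left to right, this step is a 1,3-dipolar cycloaddition of nitrous oxide to an alkene.

What remains open is the climb to the saddle point, where the reacting atoms form a ring of five atoms. How high is it? Which kind of energy does that height refer to, and from which zero is it counted? This one saddle point carries several numbers, all of them correct.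

The setting, unless another is named: electronic energy, ωB97M-V/def2-TZVP//B3LYP-D3(BJ)/def2-SVP, the gas phase, with a barrier measured from the separated molecules. On that convention the climb comes out as a barrier of 28.1 kcal/mol at ωB97M-V/def2-TZVP//B3LYP-D3(BJ)/def2-SVP in the gas phase, in electronic energy, above the separated molecules. Zero-point energy is the first term to bring in, and the calculation then has a barrier of 29.0 kcal/mol at ωB97M-V/def2-TZVP//B3LYP-D3(BJ)/def2-SVP in the gas phase, in electronic energy with zero-point energy, above the separated molecules. The enthalpy of activation is the enthalpy of the transition state minus that of the starting point of the count. For this step the calculation finds a barrier of 28.3 kcal/mol at ωB97M-V/def2-TZVP//B3LYP-D3(BJ)/def2-SVP in the gas phase, in enthalpy, above the separated molecules. Free energy comes next, with a barrier of 40.1 kcal/mol at ωB97M-V/def2-TZVP//B3LYP-D3(BJ)/def2-SVP in the gas phase, in free energy (harmonic, 1 atm), above the separated molecules. How does the treatment of the low modes enter? That treatment gives a barrier of 40.4 kcal/mol at ωB97M-V/def2-TZVP//B3LYP-D3(BJ)/def2-SVP in the gas phase, in free energy (low modes after Grimme, 1 atm), above the separated molecules. The standard state is the remaining choice on this line, and with it the climb comes to a barrier of 38.5 kcal/mol at ωB97M-V/def2-TZVP//B3LYP-D3(BJ)/def2-SVP in the gas phase, in free energy (low modes after Grimme, 1 M), above the separated molecules. The same choice in the harmonic treatment gives a barrier of 38.2 kcal/mol at ωB97M-V/def2-TZVP//B3LYP-D3(BJ)/def2-SVP in the gas phase, in free energy (harmonic, 1 M), above the separated molecules.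

From where is all this counted? Up to here the zero has been the separated molecules. The two partners also form a complex, and the minimum at the reactant end of the path is a starting point of its own. The step then has a barrier of 31.9 kcal/mol at ωB97M-V/def2-TZVP//B3LYP-D3(BJ)/def2-SVP in the gas phase, in electronic energy, above the complex of the two partners. In free energy with the low modes after Grimme, the same zero carries a barrier of 34.0 kcal/mol at ωB97M-V/def2-TZVP//B3LYP-D3(BJ)/def2-SVP in the gas phase, in free energy (low modes after Grimme, 1 atm), above the complex of the two partners. How far apart do the two zeros lie? Counted from the complex of the two partners the barrier in electronic energy at B3LYP-D3(BJ)/def2-SVP in the gas phase is 5.0 kcal/mol higher than counted from the separated molecules. One caution: in a basis of this size each partner borrows the other's basis functions once the two are close, which lowers the complex and the transition state by a few kcal/mol against the separated molecules (basis-set superposition).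

Where does the step lead? The path has a reaction energy of 0.9 kcal/mol at B3LYP-D3(BJ)/def2-SVP in the gas phase, in electronic energy, between the minima at the two ends of the path. The step has a reaction energy of -5.2 kcal/mol at ωB97M-V/def2-TZVP//B3LYP-D3(BJ)/def2-SVP in the gas phase, in electronic energy, between the minima at the two ends of the path.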